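Question: for the rearrangement `N#[C:9][N:1](N)N[CH:8]=[O:7]>>N#[C:9][O:7][CH:8]1N[N:1]1N`, how high is the barrier, how long are the changing bonds at the saddle point, and where on the path does the transition state lie?

The forecaster could see the two drawn structures, the list of bonds that change, and the method and medium that were asked for. It could see no energy, no length and no bond order. The drawn structures say this much. In `N#[C:9][N:1](N)N[CH:8]=[O:7]` the nitrogen N1 carries the cyano carbon C9, an amino group and a second nitrogen, and that second nitrogen carries the formyl group with C8 and O7. In `N#[C:9][O:7][CH:8]1N[N:1]1N` the cyano carbon sits on O7, and N1, its neighbouring nitrogen and C8 make up a ring of three atoms. So N1-C8 forms, C9-O7 forms and N1-C9 breaks, while C8-O7 drops to a single bond. The reacting atoms N1, C9, O7 and C8 form a ring of four atoms at the transition state.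

The forecaster reasoned that all these changes would happen at once. It pictured the cyano carbon passing between N1 and O7 while C8 accepts the new bond from N1. The product was thought to be poorer in energy terms than the reactant, because a small ring is made and the amide conjugation would be destroyed. From this the forecaster inferred that the step should run against the energy gradient. A step of that kind with a highly organised saddle point should, it reasoned, have a late transition state and a barrier above what pericyclic reactions usually need. For N1-C9 the forecaster expected a bond already stretched but still holding, since it pictured the linear cyano carbon as transferred through a bridged arrangement. For N1-C8 the forecaster expected a fairly advanced bond, since it thought that the ring must be largely in place before the carbonyl double bond is given up.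

Now the calculation, starting with the geometry. The optimised saddle point has N1-C8 measuring 1.48 Å at the transition state, against N1-C8 measuring 1.43 Å at the product end of the path. On this ring-closing bond, the blind forecast of 1.95 Å for N1-C8 at the transition state came out 0.47 Å too long. The bond to the cyano carbon starts as N1-C9 measuring 1.35 Å at the reactant end of the path, and the saddle point has N1-C9 measuring 1.57 Å at the transition state. The forecast of 1.85 Å for N1-C9 came out 0.28 Å too long. The third bond appears as C9-O7 measuring 1.61 Å.

For the energies a convention is needed: the level is ωB97M-V/def2-TZVP//B3LYP-D3(BJ)/def2-SVP in the gas phase and the energies are given in electronic energy, unless something else is named; a barrier is counted from the minimum at the reactant end of the path. The product side comes out with a reaction energy in electronic energy between the minima at the two ends of the path at ωB97M-V/def2-TZVP//B3LYP-D3(BJ)/def2-SVP in the gas phase that comes to 36.5 kcal/mol. The climb to the saddle point is found as a barrier in electronic energy above the minimum at the reactant end of the path at ωB97M-V/def2-TZVP//B3LYP-D3(BJ)/def2-SVP in the gas phase that comes to 82.9 kcal/mol. As to that height, the blind forecast of 45.0 kcal/mol for the barrier in electronic energy above the minimum at the reactant end of the path at ωB97M-V/def2-TZVP//B3LYP-D3(BJ)/def2-SVP in the gas phase came out 37.9 kcal/mol too low.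

What remains is the place of the saddle point on the path, which is read from bond orders: the bond orders are of Wiberg's kind, in the IAO basis and the charges are IAO charges, at B3LYP-D3(BJ)/def2-SVP. Computed in this way, N1-C8 has covered 83% of the way to its product bond order at the transition state, and C9-O7 has covered 54% of the way to its product bond order. For the breaking bond, N1-C9 has covered 38% of the way to its product bond order. On average the three forming and breaking bonds stand at 59% of their change in bond order. Concerning the position, the blind forecast that the transition state would be late does not hold: the transition state is central.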